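What sits on the atoms that will react? The first molecule is `Brc1ccc(/[CH:3]=[S+:9]/[O-:5])cc1`. Its carbon C3 carries one hydrogen and a benzene ring with a bromine opposite the point of attachment, and C3 is doubly bonded to the sulfur S9. That sulfur bears a formal positive charge and has the oxygen O5 as its other neighbour, and O5 bears a formal negative charge. The second molecule is `C[C:1]#[C:8]Br`. Its triple bond joins C1, which carries a methyl group, to C8, which carries a bromine.

Which bonds can the two molecules make? The chain C3, S9, O5 has two ends, and each end can take one carbon of the triple bond. Each product is a five-membered ring with sulfur and oxygen side by side. This can happen in two ways. On the bromo-bearing carbon at carbon path, `Brc1ccc(/[CH:3]=[S+:9]/[O-:5])cc1.C[C:1]#[C:8]Br>>C[C:1]1=[C:8](Br)[C@H:3](c2ccc(Br)cc2)[S:9][O:5]1`, the bonds C3-C8 and O5-C1 form. On the bromo-bearing carbon at oxygen path, `Brc1ccc(/[CH:3]=[S+:9]/[O-:5])cc1.C[C:1]#[C:8]Br>>C[C:1]1=[C:8](Br)[O:5][S:9][C@@H:3]1c1ccc(Br)cc1`, the bonds C3-C1 and O5-C8 form. On both paths C3-S9 drops to a single bond, and C1-C8 is drawn as a double bond in the product. The carbon C8 with its bromine is bonded to C3 in one product and to O5 in the other.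

What would one expect from these structures? The forecaster reasoned that O5 would be the electron-rich end of the dipole. It reasoned that C3 would be the electrophilic end. The forecaster thought that the bromine would concentrate the acceptor orbital on C8 and that C1 would be comparatively electron-rich. The forecaster expected that O5 would pair with C8 and that C3 would pair with C1. The forecaster argued that the bond C3-C8 would bring the bromine and the aryl ring into close contact. It argued that the other pairing would leave the bromine beside the small oxygen and the aryl ring facing only a methyl group. The forecaster expected that the bromo-bearing carbon at oxygen path would have the lower barrier, and it expected that the two effects would add up to a clear gap.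

What follows is electronic energy at ωB97M-V/def2-TZVP on geometries from B3LYP-D3(BJ)/def2-SVP in the gas phase wherever nothing else is named, with each barrier counted from the separated molecules. The blind forecast that the bromo-bearing carbon at oxygen path would have the lower barrier does not hold: the barrier in electronic energy above the separated molecules at ωB97M-V/def2-TZVP//B3LYP-D3(BJ)/def2-SVP in the gas phase on the bromo-bearing carbon at carbon path, 17.8 kcal/mol, is lower than that on the bromo-bearing carbon at oxygen path, 20.9 kcal/mol. On the size of the separation, the blind forecast of 3.0 kcal/mol for the gap by which the bromo-bearing carbon at oxygen path would lie below the other, both barriers taken in electronic energy above the separated molecules at ωB97M-V/def2-TZVP//B3LYP-D3(BJ)/def2-SVP in the gas phase, came out 6.1 kcal/mol too large.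

Side by side, the barrier in electronic energy above the separated molecules at ωB97M-V/def2-TZVP//B3LYP-D3(BJ)/def2-SVP in the gas phase of the bromo-bearing carbon at carbon path lies 3.1 kcal/mol below that of the bromo-bearing carbon at oxygen path. The bromo-bearing carbon at carbon path is favoured over the bromo-bearing carbon at oxygen path, of the paths computed.

What do the two rings come to once they have closed? Beside these barriers stand the products, and the reaction energy in electronic energy between the separate, relaxed molecules of the two sides at ωB97M-V/def2-TZVP//B3LYP-D3(BJ)/def2-SVP in the gas phase on the bromo-bearing carbon at oxygen path, -55.3 kcal/mol, is higher than that on the bromo-bearing carbon at carbon path, -58.4 kcal/mol.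

How far has each path come at its transition state? Both transition states hold the same five atoms in a ring: C3, S9, O5, C1 and C8. Charges are IAO charges and bond orders are Wiberg bond orders in the IAO basis, at B3LYP-D3(BJ)/def2-SVP. The transition state is early in both paths. The two paths are about the same in the mean share of their change in bond order that the two forming bonds have made, the charge on C3 and the synchronicity, all at the transition state. At the transition state of the bromo-bearing carbon at oxygen path, C3-C1 and O5-C8 are about equally far along.

Where do the two transition states differ? The charges on the two carbons of the former triple bond give the contrast. One transition state has a charge of -0.24 e on C8 at the transition state of the bromo-bearing carbon at carbon path and a charge of 0.06 e on C1, next to a charge of -0.71 e on O5. The other has a charge of -0.08 e on C1 at the transition state of the bromo-bearing carbon at oxygen path and a charge of -0.12 e on C8, next to a charge of -0.69 e on O5.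

For a second pair of barriers, the barrier in electronic energy above the separated molecules at B3LYP-D3(BJ)/def2-SVP in the gas phase on the bromo-bearing carbon at oxygen path, 11.6 kcal/mol, is higher than that on the bromo-bearing carbon at carbon path, 8.3 kcal/mol.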